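What the forecaster had in front of it: the structures, the bonds that change, the level, the medium and what was asked. It had none of the calculation's numbers. The step as drawn is `[CH:9]#[N+:1][CH2-:3].CC(=O)OC[C:6]#[C:4]C>>CC(=O)OC[C:6]1=[C:4](C)[CH2:3][N:1]=[CH:9]1`. As drawn, from left to right, this step is a 1,3-dipolar cycloaddition of a nitrile ylide to an alkyne. Partner A is `[CH:9]#[N+:1][CH2-:3]`, which bears N1, C3 and C9, and partner B is `C[C:4]#[C:6]COC(C)=O`, which bears C4 and C6.

Reading the drawing atom by atom, to have it straight for later. C3 is the methylene end of partner A and carries two hydrogens. C9 is the other end and carries one hydrogen, and N1 stands between the two. In partner B, C4 carries a methyl group, and C6 carries a methylene group that leads to the acetate. C9-C6 forms and C3-C4 forms, both in the same step. The triple bond C6-C4 of partner B ends up as a double bond in the product, and so does the triple bond N1-C9 of partner A. The drawn product holds a five-membered ring. In that ring, C3 is a methylene flanked by N1 and C4, and C9 keeps its hydrogen and sits between N1 and C6.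

Note to self: the next lines are the forecaster's reasoning, and none of it comes from the calculation. The forecaster pictured partner A as a strongly nucleophilic dipole. It took the dipole's high-lying occupied orbital to have the largest coefficient on C3, which is probably mistaken: in a simple nitrile ylide the largest coefficient is usually placed on the nitrile carbon, here C9. The forecaster reasoned that the side chain on C6 would withdraw electron density inductively and leave C4 as the more electrophilic alkyne carbon. Pairing C3 with C4 should then give the more developed bond, and C9-C6 should stay the longer contact. The forecaster reasoned that the two substituents would make the alkyne a poorer partner than a terminal one, which should raise the barrier somewhat. It expected the cost of organizing two partners to appear in a free-energy barrier counted from their complex. A reactive dipole and a strongly exergonic step should put the transition state early on the approach, with both forming bonds still long.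

Now the calculation. Following the path from one end to the other, the path runs in one stage.

How far apart are the reacting carbons at the saddle point? For the pair at the hydrogen-bearing end of partner A, the optimised structure has a C9-C6 distance of 2.45 Å at the transition state. The forecast of 2.60 Å for C9-C6 came out 0.15 Å too long, which counts as a hit. Next comes a C9-C6 distance of 1.48 Å at the product end of the path.

The methylene end is the other contact to look at. There the saddle point holds a C3-C4 distance of 2.42 Å at the transition state. The forecast of 2.22 Å for C3-C4 came out 0.20 Å too short. Next comes a C3-C4 distance of 1.51 Å at the product end of the path.

How much bonding is present at the saddle point? For this question, the bond orders are of Wiberg's kind, in the IAO basis and the charges are IAO charges, at B3LYP-D3(BJ)/def2-SVP. The new contacts show a C9-C6 bond order of 0.20 at the transition state and a C3-C4 bond order of 0.22. The old framework of the partners stands at a C6-C4 bond order of 2.56 and an N1-C3 bond order of 1.47. C9-C6 has covered 18% of the way to its product bond order, and C3-C4 has covered 21% of the way to its product bond order. At the transition state, C3-C4 and C9-C6 are about equally far along. On average the two forming bonds stand at 20% of their change in bond order at the transition state. The blind forecast that the transition state would be early holds: this is an early transition state.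

What about the frontier orbitals of the two partners? The calculation places the HOMO of partner A at -5.8 eV at B3LYP-D3(BJ)/def2-SVP and the LUMO of partner B at 0.2 eV at B3LYP-D3(BJ)/def2-SVP. The gap from the HOMO of partner A to the LUMO of partner B at B3LYP-D3(BJ)/def2-SVP, 6.0 eV, is smaller than the gap from the HOMO of partner B to the LUMO of partner A at B3LYP-D3(BJ)/def2-SVP, 6.6 eV. Turning to the charge that has moved between the partners, partner A has given up 0.09 e of charge at the transition state, and partner B has taken up 0.09 e of charge at the transition state.

Energies are the last question, and they need their convention: the level is ωB97X-D/def2-TZVP//B3LYP-D3(BJ)/def2-SVP in the gas phase and the energies are given in free energy (low modes after Grimme, 1 atm), unless something else is named; a barrier is counted from the complex of the two partners. What does it cost to bring each partner into its saddle-point shape? The electronic distortion energy of partner B at B3LYP-D3(BJ)/def2-SVP in the gas phase, 8.0 kcal/mol, is smaller than that of partner A, 10.9 kcal/mol. Against that cost stands an electronic interaction energy of -12.0 kcal/mol between the two distorted partners at the transition state at B3LYP-D3(BJ)/def2-SVP in the gas phase. The 10.9 kcal/mol of electronic energy to distort partner A, the 8.0 kcal/mol of electronic energy to distort partner B and the electronic interaction energy of -12.0 kcal/mol between them add up to the barrier of 6.9 kcal/mol in electronic energy above the separated molecules at B3LYP-D3(BJ)/def2-SVP in the gas phase.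

For the whole step, the calculation gives a reaction energy of -83.0 kcal/mol in free energy (low modes after Grimme, 1 atm) between the minima at the two ends of the path at ωB97X-D/def2-TZVP//B3LYP-D3(BJ)/def2-SVP in the gas phase. The climb to the saddle point comes out as a barrier of 16.1 kcal/mol in free energy (low modes after Grimme, 1 atm) above the complex of the two partners at ωB97X-D/def2-TZVP//B3LYP-D3(BJ)/def2-SVP in the gas phase. The blind forecast of 17.0 kcal/mol for the barrier in free energy (low modes after Grimme, 1 atm) above the complex of the two partners at ωB97X-D/def2-TZVP//B3LYP-D3(BJ)/def2-SVP in the gas phase came out 0.9 kcal/mol too high, which counts as a hit.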